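Every bond in this molecule stays in place on both sides of the step, and start and end carry one and the same drawing.

`CCC(=O)N1CCC[C@@H](n2c3nc(Nc4ccc(N5CCN(C)CC5)c(C)c4)ncc3[c:4]([CH3:6])[c:10](-[c:3]3[cH:1]cc(F)c[c:9]3[Cl:7])[c:8]2=[O:2])C1`

Look at the middle of it. A benzene ring carrying a fluorine joins through C3-C10 to a pyridone ring, and that pyridone is fused to a pyrimidine. The pyridone nitrogen holds a piperidine, whose own nitrogen carries a propanoyl group. The pyrimidine holds an amine nitrogen leading to a methylated benzene ring with a methylpiperazine on it. Set those outer groups aside and keep your eye on C3-C10.

The step is a rotation about the bond between two aromatic rings, by way of the flat form. What flanks the axis? Next to the axis, C9 bears a chlorine, C1 bears a hydrogen, C4 bears a methyl group and C8 bears a carbonyl oxygen. What has to pass what? Going through the plane brings C9 past C8 and C1 past C4. A second flat form, C9 beside C4, was left out.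

The drawing leaves you three questions. How far do the rings turn from the plane, how tight does the passage get, and what does it cost? In the first minimum the angle between the two ring planes is about 80°, at the transition state 8°, in the second minimum about 80°. The torsion C9-C3-C10-C4 measures 172° at the transition state.

Take the edge where C9 meets C8. The nearest approach on that side is Cl7···O2 at 2.72 Å. Now go to the opposite edge. At the transition state H1···H6 is down to 2.06 Å. Does the axis give way, or do the angles beside it? C3-C10 stays at 1.49 Å throughout. At the transition state the angle C9-C3-C10 comes to 129°; it is 121° in the first minimum and 121° in the second minimum.

And the cost? Gas phase and electronic energy hold throughout, and the start of the turn is the zero; a free energy is named as such. Structures and energies are those of the neural network potential OrbMol v2, which imitates ωB97M-V/def2-TZVPD; only one starting conformer was followed. The turn passes through a saddle point 29.2 kcal/mol above the start in electronic energy, and the thermal count gives a barrier of 31.8 kcal/mol in free energy (298 K, Grimme's low modes). How do start and end compare? Start and end differ by 0.1 kcal/mol in electronic energy and count as level. Counted in free energy, end minus start is 0.5 kcal/mol.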